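`C[SiH:6](C)[CH2:8][C:4](CC#N)=[O:5]>>C[SiH:6](C)[O:5][C:4](CC#N)=[CH2:8]`

`C[SiH:6](C)[CH2:8][CH:4]=[O:5]>>C[SiH:6](C)[O:5][CH:4]=[CH2:8]`

Each of the two reactions drawn here, read from left to right, is a 1,3-shift of a silyl group from carbon to oxygen.

The cyanomethyl member and the hydrogen member share one reacting core: a dimethylsilyl group, with silicon Si6 carrying two methyl groups and one hydrogen, sits on the methylene carbon C8. C8 is joined to the carbonyl carbon C4, which is double-bonded to O5. In both members the Si6-O5 bond forms and the Si6-C8 bond breaks. C8-C4 rises to a double bond, and C4-O5 drops to a single bond. The one group that is changed sits directly on C4, a reacting atom. The hydrogen member has a hydrogen there, and its reactant is an aldehyde. The cyanomethyl member has a methylene carrying a cyano group there, and its reactant is a ketone. Each product is a silyl enol ether, with the dimethylsilyl group on O5 and C8 as a terminal methylene end.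

The zero of both barriers is the reactant at its lowest located minimum; both kinds of energy rest on the geometries computed at B3LYP-D3(BJ)/def2-SVP, and the harmonic frequencies are computed there too; two barriers that lie 1.0 kcal/mol or less apart count as too close to call; all barriers here come from one level, B3LYP-D3(BJ)/def2-SVP, in the gas phase; 298.15 K and 1 atm, ideal gas, are the conditions of the free energies.

The barriers in electronic energy are 36.9 kcal/mol for the cyanomethyl member and 35.0 kcal/mol for the hydrogen member; the hydrogen member's is the lower by 1.9 kcal/mol.

In free energy one finds a barrier of 36.1 kcal/mol for the cyanomethyl member and of 35.3 kcal/mol for the hydrogen member, a gap of 0.8 kcal/mol: too close to call.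

The barriers move by -0.8 kcal/mol for the cyanomethyl member and by +0.3 kcal/mol for the hydrogen member between electronic energy and free energy; the gap between the two, counted as the hydrogen member's barrier less the cyanomethyl member's, changes from -1.9 kcal/mol to -0.8 kcal/mol, by 1.1 kcal/mol.

Among 196 counted pairs that 185 reactions of the class form, a single barrier moves by a median of 0.4 kcal/mol, the gap of a pair by a median of 0.5 kcal/mol, signs left aside; eight of ten gaps keep within 0.9 kcal/mol; of the 127 pairs whose gap is called in electronic energy, the order is kept in free energy by 105, turned round by none and too close to call for 22; this pair is among those counted.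

Turning to a further pair of the class, the gap in electronic energy carries over to free energy as it is, within 0.9 kcal/mol in eight cases of ten; a barrier by itself moves by 0.4 kcal/mol in the median, no further than a gap (0.5 kcal/mol); these numbers are on the change of the kind of energy alone, not on how true the harmonic treatment is.

This pair's own move of the gap, 1.1 kcal/mol, lies beyond the 0.9 kcal/mol of eight in ten; the pair's order, called in electronic energy, comes too close to call in free energy.

How often such an estimate holds was counted on some computed cases of the class; for further cases it may hold less often.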